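`O[C:1](=[C:5]=[O:4])[CH:7](O)O`

Groups on the reacting atoms: C7 carries two hydroxyl groups and H7, its neighbour C1 carries one hydroxyl group, and C5, on the other side of C1, carries O4. The step as drawn is `O[C:1](=[C:5]=[O:4])[CH:7](O)O>>O[C:1]([CH:5]=[O:4])=[C:7](O)O`. What changes in this step is this: a carbon-hydrogen bond forms, a carbon-hydrogen bond breaks, a carbon-carbon single bond becomes a double bond and a carbon-carbon double bond becomes a single bond; the class of this step holds steps that start from one molecule, taken from a public data set and computed anew, that share one pattern of such changes with it. The class takes in which changing bonds share an atom and leaves out all else in a structure; in size the members go up to 8 non-hydrogen atoms. The reactant `[O:4]=[C:5]=[C:1](O)[CH:7](O)O` is a ketene: C5 is the middle atom of the chain from C1 through C5 to O4, with a double bond on each side, and it carries no hydrogen. C1 is the substituted end of the ketene and is joined by a single bond to C7. C7 is a saturated carbon, and H7 is the only hydrogen on carbon in the molecule. C5 and C7 are both bonded to C1 and have no bond to each other, so H7 passes between two atoms that are one atom apart. The C7-H7 bond breaks and the C5-H7 bond forms. C7-C1 rises to a double bond, and C1-C5 drops to a single bond. At the saddle point C1, C5, C7 and H7 make a four-membered ring, and O4 lies outside it. The product `[O:4]=[CH:5][C:1](O)=[C:7](O)O` is an aldehyde: C5 now bears the former H7 and O4, and the new double bond joins C1 to C7, which now bears its two hydroxyl groups and no hydrogen. Geometries from B3LYP-D3(BJ)/def2-SVP; on them electronic energies in the gas phase, barriers from the minimum at the reactant end of the path. Between B3LYP-D3(BJ)/def2-SVP and ωB97M-V/def2-TZVP this step's barrier moves by +5.6 kcal/mol: from 39.8 kcal/mol to 45.4 kcal/mol. Over 194 steps of the class, computed alike, that change has a median of +2.6 kcal/mol; its middle eight tenths run from +1.6 kcal/mol to +4.5 kcal/mol: this step lies over the upper end of that span. With the median of the class added, the barrier at B3LYP-D3(BJ)/def2-SVP met the one at ωB97M-V/def2-TZVP within 1.9 kcal/mol in eight of ten or more of the counted steps; the same sum and allowance serve for a next step computed alike. With nothing added this step's barriers at B3LYP-D3(BJ)/def2-SVP and at ωB97M-V/def2-TZVP lie 5.6 kcal/mol apart; with the median added the sum reads 42.4 kcal/mol and misses by 3.0 kcal/mol: outside the allowance. This step is one of the 194 steps counted.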